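Start with what sits on the reacting atoms of `C/[C:1](N)=[N:3]\[CH:2]=[C:6](/C)N`. C1 carries a methyl group and an amino group and is drawn with a double bond to N3. N3 is joined by a single bond to C2, which bears only a hydrogen. C2 is drawn with a double bond to C6, and C6 again carries a methyl group and an amino group. The chain of reacting atoms thus runs C1, N3, C2, C6, with two double bonds separated by one single bond, and both ends of the chain wear the same pair of groups.

The product is `C[C:1]1(N)[N:3]=[CH:2][C:6]1(C)N`. Here C1 and C6 are joined, so a ring of four atoms has closed. C1-C6 forms. C6-C2 drops to a single bond. C2-N3 rises to a double bond. C1-N3 drops to a single bond. Both ring carbons that carried a methyl group and an amino group now have four single bonds each, and they are neighbours in the ring. The whole reaction is `C/[C:1](N)=[N:3]\[CH:2]=[C:6](/C)N>>C[C:1]1(N)[N:3]=[CH:2][C:6]1(C)N`, and the reacting atoms make up a ring of four atoms at the transition state.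

Three things are open for anyone who wants to use such a ring closure. How long is C1-C6 at different places on the way, and how much of a bond is it there? Where on the way does the transition state lie? How high is the climb?

Two conventions are needed to follow the numbers. On the energies, what follows is electronic energy at B3LYP-D3(BJ)/def2-SVP in the gas phase wherever nothing else is named, with each barrier counted from the minimum at the reactant end of the path. On the bonding, the bond orders are of Wiberg's kind, in the IAO basis and the charges are IAO charges.

The thing to watch on the reactant side is the gap between the two substituted carbons, C1 and C6, and what holding them at that distance costs. The calculation gives a point on that side: 27% into the stretch of the path in which the bonds change, the electronic energy at B3LYP-D3(BJ)/def2-SVP in the gas phase stands at 37.2 kcal/mol above the minimum at the reactant end of the path; C1-C6 is 2.29 Å long (bond order 0.21).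

Next comes the question of where the top is. By the calculation, the transition state lies at 47% of the stretch of the path in which the bonds change, and judged by how far the bond changes have come, the transition state is central. Is there any resting place on the way? The calculation finds that the path has a single stage. As for the new bond itself, C1-C6 is half changed at 50% of the stretch of the path in which the bonds change.

Beyond the top, the same pair of carbons is again the place to look, now with the ring closing on the product side. There the calculation gives this point: 77% into the stretch of the path in which the bonds change, the electronic energy at B3LYP-D3(BJ)/def2-SVP in the gas phase stands at 34.0 kcal/mol above the minimum at the reactant end of the path; C1-C6 is 1.82 Å long (bond order 0.73).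

That leaves the height of the climb, the number a chemist planning this closure asks about. For the path just followed the calculation gives a barrier of 41.0 kcal/mol in electronic energy above the minimum at the reactant end of the path at B3LYP-D3(BJ)/def2-SVP in the gas phase. A second energy evaluation on the same geometries gives a barrier of 39.5 kcal/mol in electronic energy above the minimum at the reactant end of the path at ωB97M-V/def2-TZVP//B3LYP-D3(BJ)/def2-SVP in the gas phase.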